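I start with the drawing: `COC(OC)/[C:1](=[CH:5]/[O:6][C:3](C)=O)[C:2](C)=[O:4]>>COC(OC)/[C:1]([CH:5]=[O:6])=[C:2](\C)[O:4][C:3](C)=O`. C1 carries a dimethoxymethyl group and is double-bonded to C5. C5 is a CH that holds O6, and O6 holds the acetyl carbon C3, with its methyl group. C2 stands on the other side of C1, with a methyl group and the carbonyl oxygen O4. I commit to the changes the two sides demand. O4-C3 forms and O6-C3 breaks. C2-C1 rises to a double bond, and so does C5-O6. C1-C5 drops to a single bond, and so does O4-C2. The step drawn here, read from left to right, is a 1,5-shift of an acyl group between the two oxygens of an enol ester of a 1,3-dicarbonyl compound.

What would one expect from this? The forecaster pictured a cyclic transition state with C3 bound partly to both O6 and O4. The forecaster reasoned that O6 would push electrons through C5 and C1 into the ketone and make O4 a better nucleophile. The forecaster argued that the acetyl carbon would have to pyramidalize and that conjugation would be partly interrupted at the saddle point. For the balance of the step, the forecaster reasoned that the ketone carbonyl of the reactant should be steadier than the aldehyde carbonyl of the product. The forecaster expected the more substituted double bond of the product to pay some of that back. The forecaster concluded that the product should end up slightly above the reactant.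

Now I fix the count: barriers are counted from the reactant at its lowest located minimum; unless something else is named they are given in electronic energy, in the gas phase, at ωB97M-V/def2-TZVP//B3LYP-D3(BJ)/def2-SVP. The calculation gives a 15.6 kcal/mol barrier in electronic energy above the reactant at its lowest located minimum at ωB97M-V/def2-TZVP//B3LYP-D3(BJ)/def2-SVP in the gas phase. The blind forecast of 30.0 kcal/mol for the barrier in electronic energy above the reactant at its lowest located minimum at ωB97M-V/def2-TZVP//B3LYP-D3(BJ)/def2-SVP in the gas phase lies 14.4 kcal/mol over the calculated value.

I go through the kinds of energy, one at a time. Zero-point energy comes in here: going from electronic energy to electronic energy with zero-point energy at B3LYP-D3(BJ)/def2-SVP in the gas phase moves the barrier, counted from the reactant at its lowest located minimum, by 0.4 kcal/mol, which counts as about the same. Enthalpy brings a 14.5 kcal/mol barrier in enthalpy above the reactant at its lowest located minimum at ωB97M-V/def2-TZVP//B3LYP-D3(BJ)/def2-SVP in the gas phase.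

The free energy of activation is the gap in Gibbs energy between the reactant and the saddle point, the quantity that enters a rate expression. The harmonic treatment comes to a 17.5 kcal/mol barrier in free energy (harmonic, 1 atm) above the reactant at its lowest located minimum at ωB97M-V/def2-TZVP//B3LYP-D3(BJ)/def2-SVP in the gas phase. The treatment of the low modes brings a 16.4 kcal/mol barrier in free energy (low modes after Grimme, 1 atm) above the reactant at its lowest located minimum at ωB97M-V/def2-TZVP//B3LYP-D3(BJ)/def2-SVP in the gas phase.

The standard state is next. The harmonic treatment now stands at a 17.5 kcal/mol barrier in free energy (harmonic, 1 M) above the reactant at its lowest located minimum at ωB97M-V/def2-TZVP//B3LYP-D3(BJ)/def2-SVP in the gas phase. The low-mode treatment stands at a 16.4 kcal/mol barrier in free energy (low modes after Grimme, 1 M) above the reactant at its lowest located minimum at ωB97M-V/def2-TZVP//B3LYP-D3(BJ)/def2-SVP in the gas phase.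

Where does the count start? So far my zero has been the reactant at its lowest located minimum. The minimum at the reactant end of the path is a starting point of its own, and from there I get a 14.5 kcal/mol barrier in electronic energy above the minimum at the reactant end of the path at ωB97M-V/def2-TZVP//B3LYP-D3(BJ)/def2-SVP in the gas phase.

Now I follow the step to its end. The path closes with a reaction energy of 1.8 kcal/mol in electronic energy between the minima at the two ends of the path at ωB97M-V/def2-TZVP//B3LYP-D3(BJ)/def2-SVP in the gas phase. The geometry level has a reaction energy of 1.6 kcal/mol in electronic energy between the minima at the two ends of the path at B3LYP-D3(BJ)/def2-SVP in the gas phase. The relaxed molecules show a reaction energy of 3.0 kcal/mol in electronic energy between the separate, relaxed molecules of the two sides at ωB97M-V/def2-TZVP//B3LYP-D3(BJ)/def2-SVP in the gas phase. The blind forecast of 2.0 kcal/mol for the reaction energy in electronic energy between the separate, relaxed molecules of the two sides at ωB97M-V/def2-TZVP//B3LYP-D3(BJ)/def2-SVP in the gas phase lies 1.0 kcal/mol under the calculated value and counts as a hit.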